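`C[C:8](=O)[C@@H:1](C)[CH2:5]C`

What sits on the reacting atoms as drawn? On C1 you find a methyl group, a hydrogen and the carbonyl carbon C8, and on C5 a methyl group and two hydrogens, one of them H5: `C[C:8](=O)[C@@H:1](C)[CH2:5]C>>C/[CH:5]=[CH:1]\C.C[CH:8]=O`. In this step a carbon-hydrogen bond forms, a carbon-carbon bond breaks, a carbon-hydrogen bond breaks and a carbon-carbon single bond becomes a double bond; the steps of its class, steps that start from one molecule, taken from two public data sets and computed anew, all share this pattern of bonds between the same elements. The class takes in which changing bonds share an atom and leaves out all else in a structure; in size the members go up to 10 non-hydrogen atoms. The reactant is an open-chain ketone. C8 is its carbonyl carbon, bearing the oxygen and a methyl group, and C1, the carbon next to it, is a stereocentre. C5 belongs to the ethyl group on C1. Where does H5 go? C5-H5 breaks and C8-H5 forms, so H5 passes from C5 to the carbonyl carbon. What happens to the chain? C1-C8 breaks, which cuts the acetyl group away from C1, and C1-C5 rises to a double bond. Which atoms take part at the saddle point? C1, C5, H5 and C8 form a ring of four atoms there. What do you get at the end? You get two molecules: an alkene whose new double bond joins C1 and C5, each carbon bearing one methyl group and one hydrogen, with the methyl groups cis as drawn, and acetaldehyde, whose carbonyl carbon C8 now bears the former H5. The geometries come from B3LYP-D3(BJ)/def2-SVP; the barriers, electronic energies in the gas phase, count from the minimum at the reactant end of the path. This step's barrier reads 80.8 kcal/mol at M06-2X/def2-TZVP and 81.7 kcal/mol at ωB97M-V/def2-TZVP, a move by +0.9 kcal/mol. Of its class 309 steps are computed alike: for them that move has a median of +0.2 kcal/mol, and eight of ten lie between -1.6 kcal/mol and +1.3 kcal/mol: this step lies inside that span. A small median move, +0.2 kcal/mol: the allowance is what to mind; the barrier at ωB97M-V/def2-TZVP of a next step computed alike is estimated by its barrier at M06-2X/def2-TZVP with the class's median added, give or take 1.8 kcal/mol: eight of ten or more of the counted steps lay inside. With nothing added this step's barriers at M06-2X/def2-TZVP and at ωB97M-V/def2-TZVP lie 0.9 kcal/mol apart; adding the median gives 81.0 kcal/mol and leaves 0.7 kcal/mol: within the allowance. This step belongs to the 309 steps counted.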